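Start with the ring of atoms in which the bonds change, five of them, and you find it in this reaction: `[N-:4]=[N+:2]=[O:8].c1ccc(CC[C:6]#[CH:1])cc1>>c1ccc(CC[c:6]2[n:4][n:2][o:8][cH:1]2)cc1`. As drawn, from left to right, this step is a 1,3-dipolar cycloaddition of nitrous oxide to an alkyne. What do you have on the left? Nitrous oxide, `[N-:4]=[N+:2]=[O:8]`, is a chain of three atoms, N4, N2 and O8, with N2 in the middle; as drawn, N2 carries a formal positive charge and N4 a formal negative one. Its partner, `[CH:1]#[C:6]CCc1ccccc1`, is an alkyne whose triple bond joins C1 to C6. C1 is the end of the alkyne and carries one hydrogen. C6 carries a chain of two methylene groups that ends in a phenyl ring. And on the right? You have one molecule, `c1ccc(CC[c:6]2[cH:1][o:8][n:2][n:4]2)cc1`, with a new five-membered ring made of one oxygen, two nitrogens and two carbons, and the drawing puts a formal charge on none of its atoms. Which bonds are new? Two: O8-C1 forms at the carbon with the hydrogen, and N4-C6 forms at the carbon with the chain. Which are gone? No link between two atoms is gone, but O8-N2 drops to a single bond, and C1-C6, triple in the alkyne, stands as a bond of the new ring. The two reaction energies told here are taken between the separate, relaxed molecules of the two sides, as the product side's energy less the reactant side's; energies, geometries and harmonic frequencies alike come from B3LYP-D3(BJ)/def2-SVP, gas phase; the class is one in which two molecules become one. A correction of +3.8 kcal/mol leads from this step's reaction energy of -46.0 kcal/mol in electronic energy to -42.2 kcal/mol with zero-point energy. Joining two molecules into one turns part of their free motion into vibrations; each vibration holds zero-point energy even at absolute zero, and the product side carries more of that energy. Over all 22,029 computed steps in which two molecules become one, whatever their class, none larger than 28 non-hydrogen atoms, the middle one of the corrections is +4.5 kcal/mol; four in five stay between +3.4 kcal/mol and +5.6 kcal/mol; without a class to go by, the estimate is the electronic reaction energy plus 4.5 kcal/mol, give or take 1.1 kcal/mol. That margin comes from the classes counted, most of them cycloadditions, and holds less often outside them. Within the class, over 56 counted steps, the correction has its median at +3.5 kcal/mol; +3.2 kcal/mol to +3.9 kcal/mol holds four of five; the step told here stands inside that range. For a further step of the class: add 3.5 kcal/mol to its electronic reaction energy to obtain the one with zero-point energy; margin 0.4 kcal/mol (how far that range reaches from its median); what the margin covers is the correction's spread, not the error of a reaction energy. For this step the count of molecules alone leads to -41.5 kcal/mol, the calculation to -42.2 kcal/mol: a gap of 0.7 kcal/mol, inside the count's margin of 1.1 kcal/mol. The class's rule, worked likewise: -46.0 kcal/mol plus 3.5 kcal/mol gives -42.5 kcal/mol, 0.3 kcal/mol from the computed -42.2 kcal/mol, inside the class's margin of 0.4 kcal/mol; of the two the class's rule lands nearer.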